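What sits on the reacting atoms? The reaction as drawn is `C/[CH:3]=[N+:2](/C)[O-:4].COC(=O)CC[C:1]#[CH:6]>>COC(=O)CC[C:1]1=[CH:6][C@H:3](C)[N:2](C)[O:4]1`. C3 bears a methyl group and a hydrogen, N2 bears a methyl group and a positive charge, and O4 carries a negative charge. On the other partner, C6 is the terminal carbon with its hydrogen, and C1 bears a chain of two methylene groups that ends in the methyl ester. The step drawn here, read from left to right, is a 1,3-dipolar cycloaddition of a nitrone to an alkyne. Two bonds form, C3-C6 and O4-C1. C3-N2 drops to a single bond, and C6-C1 is drawn triple on the left and double on the right. The product, `COC(=O)CCC1=C[C@H](C)N(C)O1`, has a ring of five atoms.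

How hard should that be? The forecaster reasoned that the ester group was too remote to conjugate with the triple bond. It reasoned that the nitrone had no activation either. The forecaster expected a dearer climb than for an alkene, since the linear alkyne would have to bend at both carbons. And what should the step release? The forecaster reasoned that swapping the alkyne pi bond and the carbon-nitrogen pi bond for two new bonds would release energy. It expected the new ring and the weak nitrogen-oxygen bond to temper that release.

What has to be fixed before any energy is quoted? The level is ωB97M-V/def2-TZVP//B3LYP-D3(BJ)/def2-SVP in the gas phase, the energies are given in electronic energy and a barrier is counted from the separated molecules, unless something else is named. How high, then, is the saddle point? The calculation finds a barrier of 12.5 kcal/mol at ωB97M-V/def2-TZVP//B3LYP-D3(BJ)/def2-SVP in the gas phase, in electronic energy, above the separated molecules. The blind forecast of 17.5 kcal/mol for the barrier in electronic energy above the separated molecules at ωB97M-V/def2-TZVP//B3LYP-D3(BJ)/def2-SVP in the gas phase was 5.0 kcal/mol too high.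

Is that the only number that deserves the name? Start with the vibrational zero point: the climb comes out as a barrier of 14.3 kcal/mol at ωB97M-V/def2-TZVP//B3LYP-D3(BJ)/def2-SVP in the gas phase, in electronic energy with zero-point energy, above the separated molecules. The enthalpy of activation is the difference in heat content between the saddle point and the separated molecules at a given temperature and constant pressure. Its value comes to a barrier of 13.4 kcal/mol at ωB97M-V/def2-TZVP//B3LYP-D3(BJ)/def2-SVP in the gas phase, in enthalpy, above the separated molecules. What does free energy add? The same saddle point stands at a barrier of 28.2 kcal/mol at ωB97M-V/def2-TZVP//B3LYP-D3(BJ)/def2-SVP in the gas phase, in free energy (harmonic, 1 atm), above the separated molecules. What do the low modes change? Their treatment yields a barrier of 28.5 kcal/mol at ωB97M-V/def2-TZVP//B3LYP-D3(BJ)/def2-SVP in the gas phase, in free energy (low modes after Grimme, 1 atm), above the separated molecules. The standard state remains to be asked about. Its change leaves a barrier of 26.3 kcal/mol at ωB97M-V/def2-TZVP//B3LYP-D3(BJ)/def2-SVP in the gas phase, in free energy (harmonic, 1 M), above the separated molecules. With the low modes treated as before, the figure is a barrier of 26.6 kcal/mol at ωB97M-V/def2-TZVP//B3LYP-D3(BJ)/def2-SVP in the gas phase, in free energy (low modes after Grimme, 1 M), above the separated molecules.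

Is any of this tied to the method? One set of structures, the saddle point and the minima on both sides as optimised at B3LYP-D3(BJ)/def2-SVP, gives a barrier in electronic energy above the separated molecules in the gas phase of 5.7 kcal/mol at B3LYP-D3(BJ)/def2-SVP, 14.1 kcal/mol at B3LYP/6-31G(d), 10.7 kcal/mol at PBE0-D3(BJ)/def2-TZVP and 12.5 kcal/mol at ωB97M-V/def2-TZVP. How far does each replacement move the barrier from the level of the geometry? In electronic energy in the gas phase, the change from B3LYP-D3(BJ)/def2-SVP to B3LYP/6-31G(d)//B3LYP-D3(BJ)/def2-SVP raises the barrier, counted from the separated molecules, by 8.4 kcal/mol. In the same way, in electronic energy in the gas phase, the change from B3LYP-D3(BJ)/def2-SVP to PBE0-D3(BJ)/def2-TZVP//B3LYP-D3(BJ)/def2-SVP raises the barrier, counted from the separated molecules, by 5.0 kcal/mol.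

What of a surrounding medium? At B3LYP-D3(BJ)/def2-SVP, in electronic energy, a conductor-like polarizable continuum model of toluene in place of the gas phase raises the barrier, counted from the separated molecules, by 3.1 kcal/mol. Next, at B3LYP-D3(BJ)/def2-SVP, in electronic energy, the SMD (solvation model based on density) continuum model of toluene in place of the gas phase raises the barrier, counted from the separated molecules, by 3.2 kcal/mol. Then, at B3LYP-D3(BJ)/def2-SVP, in electronic energy, a conductor-like polarizable continuum model of acetonitrile in place of the gas phase raises the barrier, counted from the separated molecules, by 5.4 kcal/mol. Finally, at B3LYP-D3(BJ)/def2-SVP, in electronic energy, the SMD (solvation model based on density) continuum model of acetonitrile in place of the gas phase raises the barrier, counted from the separated molecules, by 5.0 kcal/mol.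

Where does the step lead? The path ends with a reaction energy of -40.2 kcal/mol at B3LYP-D3(BJ)/def2-SVP in the gas phase, in electronic energy, between the minima at the two ends of the path. Its minima give a reaction energy of -43.3 kcal/mol at ωB97M-V/def2-TZVP//B3LYP-D3(BJ)/def2-SVP in the gas phase, in electronic energy, between the minima at the two ends of the path. The separate molecules yield a reaction energy of -50.7 kcal/mol at ωB97M-V/def2-TZVP//B3LYP-D3(BJ)/def2-SVP in the gas phase, in electronic energy, between the separate, relaxed molecules of the two sides. The blind forecast of -34.0 kcal/mol for the reaction energy in electronic energy between the separate, relaxed molecules of the two sides at ωB97M-V/def2-TZVP//B3LYP-D3(BJ)/def2-SVP in the gas phase was 16.7 kcal/mol too high.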